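A: First sight of the structures: `COC(OC)[C@@H]1C[C@@H:8]2[CH:9]=[CH:6][C@H:4]1[N:3]=[N:5]2>>COC(OC)[C@@H]1C[CH:8]=[CH:9][CH:6]=[CH:4]1.[N:5]#[N:3]`. The forecaster thought straight away of the azo bridge, and it pictured that bridge leaving as a nitrogen molecule.

B: Give the step its name, then walk me through the drawing.

A: As drawn, from left to right, this step is a retro-Diels-Alder loss of dinitrogen from the bicyclic adduct of an azine and an alkene.

B: What is joined to what on the left-hand side?

A: N3 and N5 form the bridge, held by a double bond. N3 is attached to C4 and N5 to C8, so C4 and C8 are the two bridgeheads. C6 sits on C4 and C9 sits on C8, and C6 and C9 share the one carbon-carbon double bond of the reactant. The other path between the bridgeheads runs through two unlabelled atoms. One is a methylene next to C8, and the other is the ring carbon next to C4 that bears the dimethoxymethyl group. The carbon ring of the drawing has six members.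

B: Which bonds must change to reach the right-hand side?

A: C8-N5 and N3-C4 break. N5-N3 goes from a double bond to a triple bond. C8-C9 and C4-C6 each rise to a double bond, and C6-C9 drops to a single bond. The carbon ring that remains holds a conjugated diene, and the dimethoxymethyl group stays on it.

B: What did the forecaster make of the driving force?

A: The forecaster reasoned that the departing nitrogen molecule would carry an exceptionally strong triple bond, and it argued that the ring would gain a conjugated diene as well as shed the burden of the bicycle. The forecaster concluded that so exothermic a step should reach an early transition state.

B: What would that mean for the two bonds that break?

A: Both should be stretched only moderately at that point. The forecaster reasoned that the dimethoxymethyl group beside C4 might loosen that side a little sooner, so N3-C4 should be a little longer than C8-N5.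

B: And the height of the barrier, before any energy comes in?

A: The forecaster reasoned that the shift of the ring double bond would offer a fully allowed cyclic route, and it expected a barrier lower than that of a saturated bicyclic azo compound.

B: Now the calculation, geometry first. What happens to the bond at C8?

A: The optimised structure starts from C8-N5 at 1.52 Å at the reactant end of the path and reaches C8-N5 at 1.83 Å at the transition state. The forecast of 2.12 Å for C8-N5 was 0.29 Å too long.

B: And the bond at C4?

A: Here the computed path starts from N3-C4 at 1.52 Å at the reactant end of the path and reaches N3-C4 at 1.82 Å at the transition state. The forecast of 2.18 Å for N3-C4 was 0.36 Å too long.

B: How far along the way are they, then, and what do the neighbouring bonds show?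

A: By bond order is meant the Wiberg bond order in the IAO basis, by charge the IAO charge, at B3LYP-D3(BJ)/def2-SVP. The breaking pair shows C8-N5 with a bond order of 0.59 at the transition state and N3-C4 with a bond order of 0.59. The ring carbons show C8-C9 with a bond order of 1.25 and C4-C6 with a bond order of 1.25. The remaining pair shows C6-C9 with a bond order of 1.59 and N5-N3 with a bond order of 2.32.

B: Put those on a scale from one end of the path to the other.

A: C8-N5 stands at 37% of its change in bond order, and N3-C4 stands at 36% of its change in bond order. On average the two breaking bonds stand at 36% of their change in bond order. The blind forecast that the transition state would be early holds: the transition state is early.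

B: Do the two breaking bonds keep pace with each other?

A: C8-N5 and N3-C4 are about equally far along at the transition state. Along the path C8-N5 and N3-C4 change together. The step shows a synchronicity of 0.99 at the transition state. Along the path the bonds change in one stage.

B: That leaves the energy. What is the convention?

A: Here the level is ωB97M-V/def2-TZVP//B3LYP-D3(BJ)/def2-SVP in the gas phase, energies are told in electronic energy with zero-point energy and a barrier is measured from the minimum at the reactant end of the path, save where something else is named. The overall balance of the step comes to a reaction energy of -41.8 kcal/mol in electronic energy with zero-point energy between the minima at the two ends of the path at ωB97M-V/def2-TZVP//B3LYP-D3(BJ)/def2-SVP in the gas phase.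

B: And the climb to the saddle point?

A: The step has a barrier that comes to 8.4 kcal/mol in electronic energy with zero-point energy above the minimum at the reactant end of the path at ωB97M-V/def2-TZVP//B3LYP-D3(BJ)/def2-SVP in the gas phase. The blind forecast of 23.0 kcal/mol for the barrier in electronic energy with zero-point energy above the minimum at the reactant end of the path at ωB97M-V/def2-TZVP//B3LYP-D3(BJ)/def2-SVP in the gas phase was 14.6 kcal/mol too high.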